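`N#C[C@@H:9]1[C:6](=O)[CH:2]=[C:3]1Oc1ccccc1`

A cyano group sits on C9, which also bears one hydrogen and is the stereogenic centre of the reactant, and a phenoxy group sits on C3, bound to it through the ether oxygen. C6 is a carbonyl carbon, and C2, which stands between C6 and C3, carries one hydrogen and no other group. The reactant in full is `N#C[C@@H:9]1[C:6](=O)[CH:2]=[C:3]1Oc1ccccc1`. Its core is a four-membered carbocycle that holds a ketone and one carbon-carbon double bond. Read round that ring, C9 is bonded to C6, C6 to C2, C2 to C3 through the double bond, and C3 back to C9. The cyano-bearing carbon thus has the carbonyl carbon on one side and the phenoxy-bearing carbon on the other.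

As drawn, the reaction is `N#C[C@@H:9]1[C:6](=O)[CH:2]=[C:3]1Oc1ccccc1>>N#C/[CH:9]=[C:3](/Oc1ccccc1)[CH:2]=[C:6]=O`. C6-C9 breaks and the ring is cut open there, while C3-C9 rises to a double bond, C6-C2 rises to a double bond, and C2-C3 drops to a single bond. No new link appears between atoms that were apart in the reactant. The product, `N#C/[CH:9]=[C:3](/Oc1ccccc1)[CH:2]=[C:6]=O`, is an open chain whose backbone runs through C9, C3, C2 and C6 and ends at the oxygen. C6 now carries two double bonds, one to C2 and one to that oxygen, and bears no hydrogen or other group. The cyano group stays on C9, which keeps its hydrogen, stands at the end of the chain and is no longer stereogenic. The phenoxy group stays on C3, in the middle of the chain, and C2 keeps its hydrogen. Across the double bond between C3 and C9, the cyano group and the phenoxy oxygen are drawn on opposite sides. The benzene ring and the carbon-nitrogen triple bond are drawn alike on both sides of the reaction.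

As drawn, this reaction is an electrocyclic ring opening of a cyclobutenone to a vinylketene; a card of that class is counted over 35 such reactions that we have computed ourselves, each with a path that joins its two ends; all of them are computed here along the path that forms the new stereogenic double bond in the (E) form, have a group bound through O, N, S or Se as their varied group, and have 12 to 16 non-hydrogen atoms in all. At ωB97M-V/def2-TZVP//B3LYP-D3(BJ)/def2-SVP in the gas phase, all energies are electronic; a barrier counts from the minimum at the reactant end of the path. Eight of ten barriers of the card lie between 22.3 kcal/mol and 35.6 kcal/mol; the median is 28.8 kcal/mol. With each member left out in turn, the median of the others misses its barrier by 4.4 kcal/mol on the mean and comes within two kcal/mol for 31% of them. For this reaction the estimate, the median of the other members, is 29.0 kcal/mol. Its calculated barrier is 21.0 kcal/mol. Among the card's barriers this one lies under the lower end of the span that holds eight of ten. The estimate came out 8.0 kcal/mol too high, a miss larger than the card's mean error of 4.4 kcal/mol. At the saddle point, C6-C9 measures 2.11 Å to 2.20 Å in eight of ten of the card's reactions, 2.15 Å by the card's estimate and 2.18 Å in the calculation. Judged by how far the bond changes have come, the transition state is late.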